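Take a look at the reaction as drawn: `C/[N+:4]([CH2-:3])=[CH:2]/[C:6](C)=O.C/[CH:7]=[CH:1]\C(F)(F)F>>C[N:4]1[CH2:3][C@H:7](C)[C@H:1](C(F)(F)F)[C@H:2]1[C:6](C)=O`. On C2 you see an acetyl group, with C6 as its carbonyl carbon, and C2 is double-bonded to N4. N4 carries a methyl group and the formal positive charge. C3, next to it, is a bare methylene end with the formal negative charge. On the alkene, C1 bears the trifluoromethyl group and C7 bears a methyl group, and the two groups are drawn cis. What has to happen? C2-C1 forms and C3-C7 forms. Count round the product ring: N4, C3, C7, C1 and C2 make five atoms.

The step drawn here, read from left to right, is a 1,3-dipolar cycloaddition of an azomethine ylide to an alkene.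

What would you expect from the structures alone? The forecaster reasoned that conjugation of C2 with the acetyl group would stabilise the ylide and raise the barrier. It reasoned that the alkene would be activated only in a limited way, since a trifluoromethyl group would act inductively. The cis placing of the methyl and trifluoromethyl groups should add a further cost. The forecaster argued that turning two pi bonds into two sigma bonds and quenching the charge separation of the ylide would make the step strongly downhill. The lost acetyl conjugation and the adjacent methyl and trifluoromethyl groups on the new ring should trim that release somewhat.

How high is the climb, then? What follows is electronic energy at ωB97M-V/def2-TZVP on geometries from B3LYP-D3(BJ)/def2-SVP in the gas phase, with each barrier counted from the separated molecules, wherever nothing else is named. The calculation finds a 2.2 kcal/mol barrier at ωB97M-V/def2-TZVP//B3LYP-D3(BJ)/def2-SVP in the gas phase, in electronic energy, above the separated molecules. The blind forecast of 12.0 kcal/mol for the barrier in electronic energy above the separated molecules at ωB97M-V/def2-TZVP//B3LYP-D3(BJ)/def2-SVP in the gas phase was 9.8 kcal/mol too high.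

Now go through the kinds of energy, one at a time. Zero-point energy brings a 3.9 kcal/mol barrier at ωB97M-V/def2-TZVP//B3LYP-D3(BJ)/def2-SVP in the gas phase, in electronic energy with zero-point energy, above the separated molecules. Enthalpy gives a 3.3 kcal/mol barrier at ωB97M-V/def2-TZVP//B3LYP-D3(BJ)/def2-SVP in the gas phase, in enthalpy, above the separated molecules.

What is the free energy of activation? It is the height of the saddle point above the starting state, the quantity that enters a rate. In harmonic form you get an 18.1 kcal/mol barrier at ωB97M-V/def2-TZVP//B3LYP-D3(BJ)/def2-SVP in the gas phase, in free energy (harmonic, 1 atm), above the separated molecules. Treat the low modes after Grimme and you reach an 18.2 kcal/mol barrier at ωB97M-V/def2-TZVP//B3LYP-D3(BJ)/def2-SVP in the gas phase, in free energy (low modes after Grimme, 1 atm), above the separated molecules. With the other standard state you find a 16.2 kcal/mol barrier at ωB97M-V/def2-TZVP//B3LYP-D3(BJ)/def2-SVP in the gas phase, in free energy (harmonic, 1 M), above the separated molecules and a 16.3 kcal/mol barrier at ωB97M-V/def2-TZVP//B3LYP-D3(BJ)/def2-SVP in the gas phase, in free energy (low modes after Grimme, 1 M), above the separated molecules.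

And from where do you count? Start from the complex of the two partners and you have a 9.5 kcal/mol barrier at ωB97M-V/def2-TZVP//B3LYP-D3(BJ)/def2-SVP in the gas phase, in electronic energy, above the complex of the two partners. That same zero carries a 12.8 kcal/mol barrier at ωB97M-V/def2-TZVP//B3LYP-D3(BJ)/def2-SVP in the gas phase, in free energy (harmonic, 1 atm), above the complex of the two partners. It also carries an 11.6 kcal/mol barrier at ωB97M-V/def2-TZVP//B3LYP-D3(BJ)/def2-SVP in the gas phase, in free energy (low modes after Grimme, 1 atm), above the complex of the two partners.

Where does the step lead? The path has a -44.9 kcal/mol reaction energy at ωB97M-V/def2-TZVP//B3LYP-D3(BJ)/def2-SVP in the gas phase, in electronic energy, between the minima at the two ends of the path. It also has a -37.1 kcal/mol reaction energy at B3LYP-D3(BJ)/def2-SVP in the gas phase, in electronic energy, between the minima at the two ends of the path. The step shows a -58.7 kcal/mol reaction energy at ωB97M-V/def2-TZVP//B3LYP-D3(BJ)/def2-SVP in the gas phase, in electronic energy, between the separate, relaxed molecules of the two sides. The blind forecast of -43.0 kcal/mol for the reaction energy in electronic energy between the separate, relaxed molecules of the two sides at ωB97M-V/def2-TZVP//B3LYP-D3(BJ)/def2-SVP in the gas phase was 15.7 kcal/mol too high.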